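Bonds to make and break, by label, in `CC(=O)[C:3]#[N+:5][S-:9].C/[N:7]=[CH:1]/CCC#N>>CC(=O)[C:3]1=[N:5][S:9][C@H:1](CCC#N)[N:7]1C`: C3-N7 and S9-C1 to make, and one bond's worth to give up in each of C3-N5 and N7-C1. As drawn, from left to right, this step is a 1,3-dipolar cycloaddition of a nitrile sulfide to an imine. On the left, `CC(=O)[C:3]#[N+:5][S-:9]` is the nitrile sulfide: C3 and N5 share a triple bond, N5 has a formal plus charge, S9 has a formal minus charge, and an acetyl group sits on C3. The other molecule, `C/[N:7]=[CH:1]/CCC#N`, is the imine, with a double bond between N7 and C1, a methyl group on N7, and on C1 one hydrogen and a cyanoethyl chain. On the right stands one molecule, `CC(=O)[C:3]1=[N:5][S:9][C@H:1](CCC#N)[N:7]1C`, with a five-membered ring. Going round it from C3 gives N5, S9, C1 and N7, then back to C3. New on this side are C3-N7, which joins the nitrile sulfide's carbon to the imine nitrogen, and S9-C1, which joins the sulfur to the imine carbon. N7-C1 drops to a single bond. C3-N5 is drawn as a double bond here, and the formal charges on N5 and S9 are gone. As drawn, no atom pair of the left side is cut apart. C1 is a stereocentre on the right, drawn with one configuration. A reaction energy here is the product side's energy less the reactant side's, taken between the separate, relaxed molecules of the two sides; the level is B3LYP-D3(BJ)/def2-SVP in the gas phase, for geometries and harmonic frequencies too; in this class two molecules become one. For this step the calculation gives a reaction energy of -46.3 kcal/mol in electronic energy and of -42.4 kcal/mol with zero-point energy: its correction is +3.9 kcal/mol. Every vibration keeps some energy even at absolute zero, its zero-point energy; one molecule made from two has more vibrations than the two had together. Taking every class together, over 22,029 computed steps in which two molecules become one, none larger than 28 non-hydrogen atoms, the correction has a median of +4.5 kcal/mol, and four in five lie between +3.4 kcal/mol and +5.6 kcal/mol; for a similar step of a class not counted here: add 4.5 kcal/mol to its electronic reaction energy; margin 1.1 kcal/mol. That margin comes from the classes counted, most of them cycloadditions, and holds less often outside them. In this one class 69 steps are counted: median correction +3.9 kcal/mol, four fifths of them between +3.4 kcal/mol and +4.7 kcal/mol; this step's own correction lies inside that range. The reaction energy with zero-point energy of a further step of this class is estimated by its electronic reaction energy plus 3.9 kcal/mol, the margin being 0.8 kcal/mol, that range's farthest reach from its median; both margins are on the correction between the two kinds of energy, neither on the level's own error. The coarser rule, worked on this step, gives -41.8 kcal/mol where the calculation has -42.4 kcal/mol: 0.6 kcal/mol apart, inside the coarser rule's margin of 1.1 kcal/mol. With the class's median, -46.3 kcal/mol plus 3.9 kcal/mol, the estimate for this step, -42.4 kcal/mol, meets the computed value to the tenth; of the two the class's rule lands nearer.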